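Boron in the left-hand molecule carries two ring oxygens and a three-carbon chain, and the aldehyde carbon on the right carries a difluoromethyl group, as the drawing shows: `C1CO[B:4]([CH2:9][CH:2]=[CH2:1])O1.FC(F)[CH:5]=[O:8]>>FC(F)[C@H:5]([CH2:1][CH:2]=[CH2:9])[O:8][B:4]1OCCO1`.

The step drawn here, read from left to right, is an allylboration of an aldehyde.

Take the boron partner, `C1CO[B:4]([CH2:9][CH:2]=[CH2:1])O1`. B4 is bonded to two oxygens, and these belong to a five-membered ring closed by a two-carbon bridge. The third bond on B4 goes to C9, a methylene carbon. C9 is attached to C2, which bears one hydrogen, and C2 is double-bonded to C1, a methylene end with two hydrogens.

Now the aldehyde, `FC(F)[CH:5]=[O:8]`. C5 carries one hydrogen, the double bond to O8 and the difluoromethyl group, whose carbon bears two fluorines and one hydrogen. That group is bonded directly to C5.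

Comparing the two sides tells what has to happen. Two bonds form and one breaks. C1-C5 forms, joining the terminal carbon of the chain to the aldehyde carbon. B4-O8 forms, joining boron to the aldehyde oxygen. C9-B4 breaks, and the chain is lost from boron. Three other bonds change order: C2-C9 rises to a double bond, C1-C2 drops to a single bond, and O8-C5 drops to a single bond. So the chain is attached by opposite ends on the two sides: through C9 to boron on the left, through C1 to carbon on the right.

In the product, `FC(F)[C@H:5]([CH2:1][CH:2]=[CH2:9])[O:8][B:4]1OCCO1`, C5 holds four different groups: hydrogen, the difluoromethyl group, O8 and C1, and it is drawn with one fixed configuration. The five-membered ring on boron comes through intact, and B4 is now bonded to three oxygens. C9 is the methylene end of a terminal alkene.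

At the saddle point the reacting atoms form a ring of six atoms, a chair: C1, C2, C9, B4, O8 and C5 in that order around it. How far along the path do the three forming and breaking bonds stand at that point?

A bond's progress is the share made of its change in Wiberg bond order from end to end of the path; the energies, electronic, in the gas phase, at B3LYP-D3(BJ)/def2-SVP, count from the complex of the two partners.

This step's barrier is 7.7 kcal/mol and its reaction energy -41.6 kcal/mol.

The saddle point has C1-C5 at 2.47 Å (bond order 0.20), B4-O8 at 1.69 Å (bond order 0.52) and C9-B4 at 1.66 Å (bond order 0.79).

The 67 steps of its class, computed alike, have a median of 38% for how far the three forming and breaking bonds have come at the saddle point, and eight of ten lie between 29% and 45%; here it is 27% on the mean: this step lies under the lower end of that span.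

Of these steps the half with a reaction energy of -36.4 kcal/mol or under has its saddle points at a median of 34%, the other half at 43%: in this class the bonds have come less far at the saddle points of the more downhill steps; this step is of the more downhill half.

Taken class by class, 87 classes computed alike: the classes' saddle points lie at a median of 27% in the third with the most downhill median reaction energies (-107.9 kcal/mol to -31.5 kcal/mol), 39% in the middle third, 51% in the third at the uphill end (-9.5 kcal/mol to +39.7 kcal/mol); this step's class, at -36.4 kcal/mol, belongs to the first third; for related steps textbooks know this direction, the more downhill the earlier the saddle point, as the Hammond postulate.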